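`COC(=O)C[C:9]#[N+:4][S-:6].c1cc([CH:2]=[CH2:8])cs1`

Two bonds have to be made in this step, C9-C8 and S6-C2, and the drawn structures show two others changing order: C8-C2 drops to a single bond, and C9-N4 goes from triple to double. The whole change reads `COC(=O)C[C:9]#[N+:4][S-:6].c1cc([CH:2]=[CH2:8])cs1>>COC(=O)C[C:9]1=[N:4][S:6][C@@H:2](c2ccsc2)[CH2:8]1`. The product carries a new five-membered ring.

The two reactions compared here share the partner `[CH2:8]=[CH:2]c1ccsc1` and differ only in the group on C9: `COC(=O)C[C:9]#[N+:4][S-:6]` bears a (methoxycarbonyl)methyl group there, and `CCC[C:9]#[N+:4][S-:6]` bears a propyl group. C9 is one end of the new bond C9-C8, so the change sits directly on a reacting atom. What does this one change do to the barrier? Does its mark appear at C9-C8, or also at S6-C2, whose atoms carry neither group? Where does the step end in each case?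

For the energies, barriers are counted from the separated molecules; unless something else is named they are given in electronic energy, in the gas phase, at ωB97M-V/def2-TZVP//B3LYP-D3(BJ)/def2-SVP. In the calculation, going from the (methoxycarbonyl)methyl member to the propyl member raises the barrier in electronic energy above the separated molecules at ωB97M-V/def2-TZVP//B3LYP-D3(BJ)/def2-SVP in the gas phase by 2.0 kcal/mol, from 7.0 kcal/mol to 9.0 kcal/mol.

Next come the transition states. For their description, the charges are IAO charges and the bond orders are of Wiberg's kind, in the IAO basis, at B3LYP-D3(BJ)/def2-SVP. As for their place on the path, the transition state is early in both members. The (methoxycarbonyl)methyl member has C9-C8 at 2.19 Å and S6-C2 at 3.00 Å at the transition state of the (methoxycarbonyl)methyl member, and the propyl member has C9-C8 at 2.19 Å and S6-C2 at 2.92 Å at the transition state of the propyl member.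

C9-C8 is the bond to take up at the outset, made at the atom that carries the varied group, and the charges on C9, S6, C8 and C2 belong beside it. Set side by side, the two members are about the same in the C9-C8 distance, the charge on C9, the charge on S6, the charge on C8 and the charge on C2, all at the transition state.

S6-C2 closes the ring on the other side, between C2, bonded to C8, and S6, bonded to N4. For this bond, S6-C2 at the transition state of the (methoxycarbonyl)methyl member, 3.00 Å, is longer than that bond at the transition state of the propyl member, 2.92 Å.

How does each step end? For the ring products, the reaction energy in electronic energy between the separate, relaxed molecules of the two sides at ωB97M-V/def2-TZVP//B3LYP-D3(BJ)/def2-SVP in the gas phase for the (methoxycarbonyl)methyl member, -54.2 kcal/mol, is lower than that for the propyl member, -48.7 kcal/mol.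

A second set of barriers comes from the energies of the geometry optimisation, and there the barrier in electronic energy above the separated molecules at B3LYP-D3(BJ)/def2-SVP in the gas phase for the (methoxycarbonyl)methyl member, -0.2 kcal/mol, is lower than that for the propyl member, 3.4 kcal/mol.

Does the S6-C2 distance at the transition state go along with the barrier in this pair?

In this pair the lower barrier in electronic energy above the separated molecules at ωB97M-V/def2-TZVP//B3LYP-D3(BJ)/def2-SVP in the gas phase goes with the longer S6-C2 distance at the transition state.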